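`C[S:1]C(F)(F)F.O=[N+]([O-])c1cccc([C:2](=[O:3])[O:4][OH:6])c1`

Student: How high is the barrier for this step, and how much does that number depend on the level of theory?

Tutor: Let us begin with what the drawing tells us, with no energy in view yet. Sulfur S1 carries two groups, a methyl group and a trifluoromethyl group, and it has no oxygen on it. In the other molecule, the carbonyl carbon C2 stands on a six-membered ring, with one ring carbon between its point of attachment and the ring carbon that bears the nitro group. C2 holds O3 by a double bond and O4 by a single bond, O4 is tied to O6, and O6 carries the hydrogen H6. Here is the step as drawn: `C[S:1]C(F)(F)F.O=[N+]([O-])c1cccc([C:2](=[O:3])[O:4][OH:6])c1>>C[S@@:1](C(F)(F)F)=[O:6].O=[N+]([O-])c1cccc([C:2]([OH:3])=[O:4])c1`.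

Now read the two sides against each other. S1-O6 forms and H6-O3 forms, while O6-H6 breaks and O6-O4 breaks, so two bonds form and two break. O4-C2 rises to a double bond and C2-O3 drops to a single bond. O6 has moved to sulfur, and the former H6 now sits on O3. The step drawn here, read from left to right, is an oxidation of a sulfide or thiophene at sulfur by a peracid.

Two questions are open. How high is the saddle point between these two sides? And what number does each level give for that height and for the reaction energy, on the same structures?

The saddle point and the minima on both sides were optimised at B3LYP-D3(BJ)/def2-SVP, and each further level here is a single point on those structures. The level is B3LYP-D3(BJ)/def2-SVP in the gas phase and the energies are given in electronic energy, unless something else is named; a barrier is counted from the separated molecules. On that footing, the step has a barrier of 9.9 kcal/mol in electronic energy above the separated molecules at B3LYP-D3(BJ)/def2-SVP in the gas phase. Its overall balance is a reaction energy in electronic energy between the separate, relaxed molecules of the two sides at B3LYP-D3(BJ)/def2-SVP in the gas phase that comes to -25.2 kcal/mol.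

Take B3LYP/6-31G(d) next. With this single point, the step has a barrier of 12.7 kcal/mol in electronic energy above the separated molecules at B3LYP/6-31G(d)//B3LYP-D3(BJ)/def2-SVP in the gas phase. Set against B3LYP-D3(BJ)/def2-SVP, B3LYP/6-31G(d)//B3LYP-D3(BJ)/def2-SVP raises the barrier, counted from the separated molecules, by 2.8 kcal/mol, both in electronic energy in the gas phase. The overall balance here is a reaction energy in electronic energy between the separate, relaxed molecules of the two sides at B3LYP/6-31G(d)//B3LYP-D3(BJ)/def2-SVP in the gas phase that comes to -26.3 kcal/mol.

Then comes a different name, with two basis sets to go through, one after the other. The first of them, ωB97X-D/6-311+G(d,p), assigns the step a barrier of 18.4 kcal/mol in electronic energy above the separated molecules at ωB97X-D/6-311+G(d,p)//B3LYP-D3(BJ)/def2-SVP in the gas phase. Set against B3LYP-D3(BJ)/def2-SVP, ωB97X-D/6-311+G(d,p)//B3LYP-D3(BJ)/def2-SVP raises the barrier, counted from the separated molecules, by 8.5 kcal/mol, both in electronic energy in the gas phase. On the same geometries, the two sides are separated by a reaction energy in electronic energy between the separate, relaxed molecules of the two sides at ωB97X-D/6-311+G(d,p)//B3LYP-D3(BJ)/def2-SVP in the gas phase that comes to -29.1 kcal/mol.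

What remains is the second basis set, on those same structures. The step now has a barrier of 19.8 kcal/mol in electronic energy above the separated molecules at ωB97X-D/def2-TZVP//B3LYP-D3(BJ)/def2-SVP in the gas phase. Set against B3LYP-D3(BJ)/def2-SVP, ωB97X-D/def2-TZVP//B3LYP-D3(BJ)/def2-SVP raises the barrier, counted from the separated molecules, by 9.9 kcal/mol, both in electronic energy in the gas phase. The balance of the two sides closes the list, with a reaction energy in electronic energy between the separate, relaxed molecules of the two sides at ωB97X-D/def2-TZVP//B3LYP-D3(BJ)/def2-SVP in the gas phase that comes to -40.4 kcal/mol.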